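`N[C:5](N)=[C:8](N)N.C[O:1][CH2:9]C`

What would somebody think who sees only the two drawings? I retell that first. The forecaster pictured one event in a ring of four atoms, with nothing leaving. The forecaster reasoned that the four amino groups should push density into the double bond. It reasoned that C5 would attack C9 in the manner of a displacement. O1 was expected to be pushed off as a developing alkoxide and to close onto C8 only afterwards. The forecaster thought that C8 would carry cation-like character by then, supported by its two amino groups. The forecaster judged the ether to be unactivated and its oxygen a poor leaving group, so it expected a high barrier. The breaking carbon-oxygen bond should be stretched at the saddle point, the forecaster argued, and the forming oxygen-carbon bond should be the longer of the two. With both changes thought to stand near the middle, the forecaster concluded that the transition state would be central.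

Now I read the drawings myself. The reactants are `N[C:5](N)=[C:8](N)N` and `C[O:1][CH2:9]C`. The product is `C[O:1][C:8](N)(N)[C:5](N)(N)[CH2:9]C`. I go bond by bond. C9-C5 forms. O1-C8 forms. C9-O1 breaks. C8-C5 drops to a single bond. The four reacting atoms C9, O1, C8 and C5 make the ring. That much I can commit to from the structures alone.

Next question: what are the distances at the saddle point? The calculation gives 2.31 Å for C9-C5 and 2.10 Å for O1-C8 and 2.12 Å for C9-O1 at the transition state. I set the two bonds to oxygen side by side: O1-C8 at the transition state, 2.10 Å, and C9-O1, 2.12 Å, are about the same.

How far has each bond changed? I need a definition here: by bond order is meant the Wiberg bond order in the IAO basis, by charge the IAO charge, at B3LYP-D3(BJ)/def2-SVP on the data set's geometries. On the breaking bond the calculation finds that C9-O1 has made 62% of its change in bond order at the transition state. On the two forming bonds, C9-C5 has made 44% of its change in bond order, and O1-C8 has made 26% of its change in bond order. On the two bonds at oxygen: at the transition state, C9-O1 is further along than O1-C8. For the three changing bonds as a group, on average the three forming and breaking bonds stand at 44% of their change in bond order at the transition state. The former double bond appears as C8-C5 with a bond order of 1.22. The calculation also gives a synchronicity of 0.79 at the transition state.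

Where does the charge sit? The calculation puts O1 with a charge of -0.57 e at the transition state and C8 with a charge of 0.32 e. The other two ring atoms are C9 with a charge of -0.11 e and C5 with a charge of 0.09 e.

Now the energies. I fix the convention: the level is B3LYP-D3/TZVP in the gas phase and the energies are given in electronic energy, unless something else is named; a barrier is counted from the separate reactants, each as the data set optimised it on its own. Bond orders and charges are ours, at B3LYP-D3(BJ)/def2-SVP on the geometries of the RGD1 data set; the energies are that set's own, at B3LYP-D3/TZVP; the set assigned the saddle point to this reaction with a trained classifier, and it reports no path followed from it at a DFT level. How high is the climb? The calculation gives a barrier of 77.9 kcal/mol in electronic energy at B3LYP-D3/TZVP in the gas phase (above the separate reactants, each as the data set optimised it on its own). What does the whole step come to? The calculation gives a reaction energy in electronic energy at B3LYP-D3/TZVP in the gas phase (between the molecules of the two sides, each as the data set optimised it on its own) that comes to -22.5 kcal/mol. For the way back it gives a 100.4 kcal/mol reverse barrier in electronic energy at B3LYP-D3/TZVP in the gas phase (above the product as the data set optimised it on its own).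

I go through the items one at a time. On the breaking bond: the blind forecast of 2.10 Å for C9-O1 at the transition state was 0.02 Å too short, which counts as a hit. On the forming bond to oxygen: the forecast of 2.25 Å for O1-C8 was 0.15 Å too long, which counts as a hit. On the place of the saddle point: the blind forecast that the transition state would be central holds: this is a central transition state. On the barrier: the blind forecast of 42.0 kcal/mol for the barrier in electronic energy at B3LYP-D3/TZVP in the gas phase (above the separate reactants, each as the data set optimised it on its own) was 35.9 kcal/mol too low. A second calculation, at the more reliable ωB97M-V/def2-TZVP//B3LYP-D3(BJ)/def2-SVP and with each molecule at its lowest located minimum, gives this step a forward barrier of 87.8 kcal/mol.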